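Bonds first, on this drawing: `[RhH:4]<-1(<-[C-:5]#[O+])(<-[CH:3](=[CH2:2]1)[C@]1(O[C@@H](CC1)[C@H](C(O)=O)CO)C)(<-[P](C(C)C)(C(C)C)C(C)C)<-[C-]#[O+]>>[Rh:4](<-[P](C(C)C)(C(C)C)C(C)C)(<-[C-]#[O+])([C@H:3]([C@]1(C)CC[C@@H]([C@@H](CO)C(O)=O)O1)[CH3:2])<-[C-:5]#[O+]`. By the drawing, C2-H4 forms, and Rh4-H4 and Rh4-C2 break. The step is a hydride shift from rhodium to the end carbon of a bound alkene. Arrows in the drawing mark atoms through which ligands lend electrons to the metal, and arrows from neighbouring carbons stand for one side-on hold. Behind the energies and structures stands OrbMol v2 (a neural network potential). At the start Rh4 bears triisopropylphosphine and two carbon monoxide ligands. C3 carries a tetrahydrofuran ring carbon that also holds a methyl group, and the other neighbour of the ring oxygen bears a chain with a carboxylic acid and a hydroxymethyl group. The alkene starts turned across the bond from Rh4 to H4 and must line up on the way. One arrangement of the ligands was computed.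

The forecaster had the kind of step, the drawing and a short note on the start, and no number. It read a saturated metal centre with the alkene in the equatorial plane, and it took this as the hindered direction, since the metal ended up on a secondary, neopentyl-like carbon beside the quaternary ring carbon, with the triisopropylphosphine close by. Turning the alkene looked cheap on its own, and the carbon monoxide ligands already drew electron density away from the alkene, which left the alkene only moderately held and the insertion easy. Still, the crowding at C3 pushed its barrier above the usual figure for simple alkenes. For the end it weighed a new carbon-hydrogen bond and a lower coordination number against the lost alkene and a congested metal-carbon bond, with a weak contact from the new methyl group recovering a little, and it settled on a slightly uphill step. It pictured the saddle point as a compact ring of Rh4, H4, C2 and C3, reached early, with Rh4-H4 stretched only modestly and C2-H4 still long.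

Now the calculation. OrbMol v2 aims to copy ωB97M-V/def2-TZVPD; a small network trained at this level on like steps corrected its electronic energies. Energies come first, then geometry. The zero is the starting minimum, with gas-phase electronic energy. The calculation shows a 19.9 kcal/mol barrier. One initial conformer lies behind the barrier. On the barrier the forecaster offered 14.0 kcal/mol, which is 5.9 kcal/mol too low. The end lies 1.4 kcal/mol below the start, and the guess of 2.0 kcal/mol for the end minus the start turned out 3.4 kcal/mol too high. The end faces a return barrier of 21.3 kcal/mol. The electronic energies hold no zero-point energy, and a hydrogen moves in this step.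

On to the geometry. Rh4-H4 passes from 1.55 Å at the start to 1.62 Å at the saddle point. The guess for Rh4-H4 at the saddle point, 1.66 Å, came out 0.04 Å too long. At the transition state C2-H4 is 1.54 Å, at the end 1.09 Å. The guess for C2-H4 at the transition state, 1.72 Å, ended up 0.18 Å too long. At the saddle point Rh4-C2 reads 2.28 Å, and Rh4-C3 reads 2.27 Å at the saddle point. C3-C2 is 1.40 Å at the start, 1.41 Å in the transition structure and 1.53 Å at the end. Follow the carbonyl carbon too: at the saddle point Rh4-C5 is 1.96 Å; it is 1.92 Å at the start and 1.88 Å at the end. The angle C3-Rh4-H4 measures 75° at the saddle point, and the angle Rh4-H4-C2 measures 93° in the transition structure.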